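The one bond to make in `C[C:8]#[N+:3][C-:4](c1cccc(C#N)c1)[CH:9]=[CH2:7]>>C[C:8]1=[N:3][C:4](c2cccc(C#N)c2)=[CH:9][CH2:7]1` is C8-C7. What gets broken is only part of a multiple bond: C8-N3 goes from triple to double in the drawing, and C9-C7 drops to a single bond. In the same step C4-C9 rises to a double bond. C4-N3 is drawn as a single bond on both sides.

In the left-hand structure the chain runs from the methyl group on C8 through N3 and C4 to C9 and on to the methylene end, C7. N3 carries the formal plus charge and C4 the formal minus charge, and C4 also bears the aryl ring with its cyano group. C7 is joined to C9 and C8 is joined to N3, so a bond between the two chain ends closes a ring. The right-hand structure has a five-membered ring of four carbons and one nitrogen, and its formal charges are gone. The methyl group and the aryl ring with its cyano group are drawn alike on both sides. The step drawn here, read from left to right, is a 1,5-electrocyclisation of a C-vinyl nitrile ylide.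

What I want from the calculation is how high the climb is and where the transition state sits on the way. For the numbers, unless something else is named, an energy here is an electronic energy at B3LYP-D3(BJ)/def2-SVP in the gas phase, and a barrier is counted from the minimum at the reactant end of the path. For the bonds, the charges are IAO charges and the bond orders are of Wiberg's kind, in the IAO basis. The path runs in one stage.

Where does the transition state lie? The transition state lies at 32% of the stretch of the path in which the bonds change. The bond to look at is C8-C7, the new bond of the ring: 32% into the stretch of the path in which the bonds change, the electronic energy at B3LYP-D3(BJ)/def2-SVP in the gas phase stands at 11.5 kcal/mol above the minimum at the reactant end of the path; C8-C7 is 2.42 Å long (bond order 0.30).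

How high is the barrier to closing the ring? The ring closure has a barrier of 11.5 kcal/mol in electronic energy above the minimum at the reactant end of the path at B3LYP-D3(BJ)/def2-SVP in the gas phase. Beside it stands a barrier of 8.8 kcal/mol in electronic energy above the minimum at the reactant end of the path at ωB97M-V/def2-TZVP//B3LYP-D3(BJ)/def2-SVP in the gas phase.

How far has the bond change come at the transition state? Judged by how far the bond change has come at the transition state, 24% (under 40% early, over 60% late), the transition state is early; the per cent of the stretch says where it lies on the way, which is another measure.

Where along the stretch does C8-C7 reach the middle of its change? C8-C7 reaches half of its change at 51% of the stretch of the path in which the bonds change.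

Back to the atoms of the new ring, with C8-C7 in view once again: 95% into the stretch of the path in which the bonds change, the electronic energy at B3LYP-D3(BJ)/def2-SVP in the gas phase stands at 28.4 kcal/mol below the minimum at the reactant end of the path; C8-C7 is 1.70 Å long (bond order 0.94). The point at 95% of that stretch is not the path's end: its energy stands 14.6 kcal/mol above the minimum at the product end of the path. For the step, the calculation finds a reaction energy in electronic energy between the minima at the two ends of the path at B3LYP-D3(BJ)/def2-SVP in the gas phase that comes to -43.0 kcal/mol. This step's reaction energy is better taken from ωB97M-V/def2-TZVP, which on the same geometries gives -52.4 kcal/mol.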